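Reading the drawn reactant `C=[C:2](C)/[C:8](C)=[C:4](/C)[O:3]O` before anything else. C2 is the inner carbon of an isopropenyl group: it bears a methyl group and a terminal methylene, and it is bonded to C8. C8 bears a methyl group and is double-bonded to C4. C4 bears another methyl group and O3, and O3 is the inner oxygen of a hydroperoxy group. The products are `C[C:4]#[C:8]C` and `C=[C:2](C)[O:3]O`.

Bond bookkeeping from the drawings: C2-O3 forms, C8-C2 breaks, C4-O3 breaks. The C4-C8 pair is drawn double in the reactant and triple in the product. The four reacting atoms C2, C8, C4 and O3 make up a ring of four atoms at the transition state.

What would one expect from the structures alone? The forecaster reasoned that a four-centre exchange of this kind has no good orbital arrangement. It reasoned that both breaking bonds involve an unsaturated carbon and should therefore be strong, so the barrier should be very high. The forecaster argued that the lone pairs on the oxygen would let it bridge the two carbons, so that its old bond could stretch a lot while partial bonding to both remains. It thought that the vinyl carbon, lacking a lone pair, would give up its carbon-carbon bond less readily. The forecaster expected the methyl groups to support some cation-like character at the carbon that gives up the oxygen. At the saddle point the carbon-oxygen bond should then be strongly stretched, the carbon-carbon bond should be lengthened less in relative terms, and by bond-order change the carbon-oxygen bond was expected to be further along.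

Bond orders (Wiberg, IAO basis) and IAO charges are ours, at B3LYP-D3(BJ)/def2-SVP on the geometries of the RGD1 data set. The saddle point and the energies are that set's own: electronic energies at B3LYP-D3/TZVP in the gas phase, each side as the set optimised it, each molecule on its own. The set assigned the saddle point to this reaction with a trained classifier, and it reports no path followed from it at a DFT level.

How long are the three bonds in the ring? The optimised saddle point has C2-O3 at 1.62 Å and C8-C2 at 1.69 Å and C4-O3 at 1.96 Å at the transition state. For the breaking carbon-oxygen bond, the forecast of 2.10 Å for C4-O3 came out 0.14 Å too long, which counts as a hit. The forecast of 1.85 Å for C8-C2 came out 0.16 Å too long.

How far has each bond come? In shares of the bond-order change: C4-O3 stands at 65% of its change in bond order, and C8-C2 stands at 33% of its change in bond order. The new bond to oxygen belongs next to these: C2-O3 stands at 64% of its change in bond order. Comparing the two breaking bonds, the blind forecast that C4-O3 would be further along than C8-C2 at the transition state holds: at the transition state, C4-O3 is further along than C8-C2. For the alkyne unit the calculation finds C4-C8 with a bond order of 2.07 at the transition state. As to where the whole picture sits, on average the three forming and breaking bonds stand at 54% of their change in bond order, and the saddle point is central.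

Now the energies. The climb comes out as an 84.2 kcal/mol barrier above the reactant. On that height, the blind forecast of 95.0 kcal/mol for the barrier came out 10.8 kcal/mol too high. Setting the two sides against each other yields a 28.4 kcal/mol reaction energy. For the way back the data set has a reverse barrier above the separate products that comes to 55.8 kcal/mol.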